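First thought on seeing `[C@H]1(O)[C@@H](O)[C@H](n2c3ncnc(c3[c:6]([C:9](C)=[CH2:4])n2)N)O[C@@H]1CO.F[C:5](F)F>>C([C@H]1O[C@@H](n2n[c:6](c3c2ncnc3N)[C:9]([CH2:4][C:5](F)(F)F)C)[C@H](O)[C@@H]1O)O`: the trifluoromethyl radical should be strongly electrophilic and somewhat pyramidal, and it should be well set up to bond. The step is an attack of a carbon radical at the methylene carbon of a vinyl arene. As drawn, C5 bonds to the methylene carbon C4 and C4-C9 becomes a single bond. C9 carries the methyl group and the ring carbon C6, and in the product it is the radical centre. The ring system on C9 is a fused pair of rings, with an amino group on the six-membered ring and a sugar on a nitrogen of the five-membered ring.

Back to the forecaster, for my own record of its reasoning. The forecaster reasoned that the methyl group and the amino-bearing ring would make the alkene fairly electron-rich. It expected good polar matching with the radical. The forecaster reasoned that the attack should be strongly exothermic, since a strong carbon-carbon bond would replace a pi bond and a conjugated tertiary radical would form. All of this should give a very early transition state with C4-C5 still long and the alkene hardly distorted. On the barrier, the forecaster reasoned that part of the weak attraction between radical and substrate would have to be given up. Contacts with the ring, the amino group or the sugar hydroxyl groups might strengthen that attraction. A slightly tighter transition state should also cost a little free energy through lost soft modes.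

Now the computed structures, beginning with the bond drawn double in the reactant. The computation gives C4-C9 of length 1.33 Å at the path's start, then a C4-C9 distance of 1.34 Å at the saddle point and a C4-C9 distance of 1.50 Å at the product end of the path. The bond from C9 to the ring comes next, with a C9-C6 distance of 1.48 Å at the reactant end of the path, then a C9-C6 distance of 1.47 Å at the transition state and a C9-C6 distance of 1.41 Å at the path's end. For the new bond the optimised structures have a C4-C5 separation of 1.51 Å at the product end and a C4-C5 distance of 2.50 Å at the saddle point. The guess of 2.45 Å for C4-C5 ended up 0.05 Å too short.

Energies next. Counting starts at the partners' complex, in gas-phase free energy (low modes after Grimme, 1 atm and 298 K). OrbMol v2 (a neural network potential) supplied both geometries and energies. Over the step the calculation finds a -41.1 kcal/mol reaction energy from the first minimum to the last. The addition itself has a barrier that comes to 1.9 kcal/mol. The blind forecast of 3.5 kcal/mol for the barrier came out 1.6 kcal/mol too high. Just one starting arrangement and conformer of the partners was followed. The potential was fitted to ωB97M-V in def2-TZVPD.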